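At the reactant end of the path, before any bond has started to change, the molecule is `COC(=O)c1ccc(CCOC=O)cc1`: a benzene ring with two groups para to each other, a methyl ester group on one side and a two-carbon chain on the other, the chain ending in a formate ester. With labels on the reacting atoms, the whole change reads `COC(=O)c1ccc([CH2:1][CH2:6][O:9][CH:5]=[O:3])cc1>>COC(=O)c1ccc([CH:1]=[CH2:6])cc1.[O:9]=[CH:5][OH:3]`. As drawn, from left to right, this step is an ester pyrolysis (syn elimination of an acid from a carboxylic or carbonic ester).

Read along the chain from the ring, the atoms are C1, attached to the ring, then C6, then the ester oxygen O9, then the formyl carbon C5 with its doubly bonded oxygen O3. H1 is one of the two hydrogens on C1. C1 is a benzylic carbon: it bears H1, a second hydrogen and the aryl ring, and the para position of that ring bears the methyl ester group. C6 bears two hydrogens and O9, and its one carbon neighbour is C1. C5 bears a single hydrogen, O9 and O3, and this is the whole of the formyl end.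

Between the two ends of the path, these atoms change partners. H1-O3 forms: the carbonyl oxygen of the formate takes up a hydrogen from C1. H1-C1 breaks, and C6-O9 breaks, which parts the chain from the formate. As drawn, one bond forms and two break. Three other bonds change their order. C1-C6 rises to a double bond. O9-C5 rises to a double bond. C5-O3 drops to a single bond.

The two oxygens thus exchange roles. In the product `[O:9]=[CH:5][OH:3]`, formic acid, O9 is the carbonyl oxygen and O3 carries the former H1. In the product `[CH2:6]=[CH:1]c1ccc(C(=O)OC)cc1`, the chain has become a vinyl group with C6 as its methylene end, and the ring still carries the methyl ester group. The ring and that ester group keep all their bonds as drawn; every change lies in the chain and the formate. At the saddle point the reacting atoms form a ring of six atoms: C1, H1, O3, C5, O9 and C6.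

At B3LYP-D3(BJ)/def2-SVP in the gas phase: electronic energies, counted from the minimum at the reactant end of the path; a bond's progress is the share made of its change in Wiberg bond order between the path's two ends. 44.1 kcal/mol is the barrier, +8.0 kcal/mol the reaction energy. The saddle point has H1-O3 at 1.25 Å (bond order 0.41), H1-C1 at 1.37 Å (bond order 0.40) and C6-O9 at 1.90 Å (bond order 0.44). At the saddle point the three forming and breaking bonds have come 54% of their way on the mean; its class, 208 steps computed alike, has a median of 53%, with eight of ten from 50% to 55%: this step lies at the upper edge of that span, within a point of its end. Halved at the median of their reaction energies, +8.8 kcal/mol, these steps show a median of 52% at the saddle points of the less uphill half and of 53% in the other half: within a point of each other: in this class the two halves do not part; this step is of the less uphill half. Three classes, computed alike and ordered by their median reaction energies, each with that median and, behind it, the median of how far the bonds have come at its saddle points: a 1,3-dipolar cycloaddition of a nitrile oxide to a nitrile, 59 steps: -52.5 kcal/mol, 21%; a transfer of two hydrogens from an amine borane to a carbonyl group, 151 steps: -16.4 kcal/mol, 38%; this step's class, 208 steps: +8.8 kcal/mol, 53%. A next step of this step's class has 3 points to allow for around the class's median: eight of ten or more of its steps keep within that.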